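`Cl[C:9]1=[CH:3][CH:6]=[CH:5]C1.COC(=O)[C:4](F)=[CH2:2]`

What does replacing the fluorine on C4 by a chlorine do to the barrier and the transition state of the cycloaddition of `Cl[C:9]1=[CH:3][CH:6]=[CH:5]C1` with an alpha-halo acrylate ester?

As drawn, the diene `Cl[C:9]1=[CH:3][CH:6]=[CH:5]C1` carries a chlorine on C9 and a hydrogen on C5. Its partner is `[CH2:2]=[C:4](F)C(=O)OC` in the fluoro member and `[CH2:2]=[C:4](Cl)C(=O)OC` in the chloro member. Each partner has the ester group and the halogen on C4, and C2 is a bare methylene end. Two bonds form, C9-C4 and C5-C2. C9-C3, C6-C5 and C4-C2 each drop to a single bond, and C3-C6 rises to a double bond. The varied halogen stands on C4, an atom that gains a bond. C9, at the other end of that bond, holds the chlorine of the diene.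

The forecaster reasoned that both halogens would withdraw electrons through the bonds and push lone-pair density back into the alkene. It judged that the net electronic effect of the two would be comparable. The forecaster expected the decision to come at the forming C9-C4 bond, with the halogen on C4 forced close to the chlorine on C9. It reasoned that a contact between two chlorines would cost more than one between chlorine and fluorine, given the larger and more diffuse chlorine. The forecaster concluded that the fluoro member would have the lower barrier, and it guessed a size for the gap.

Unless something else is named, an energy here is an electronic energy at ωB97M-V/def2-TZVP on geometries from B3LYP-D3(BJ)/def2-SVP in the gas phase, and a barrier is counted from the separated molecules. Each member's transition state is the endo one; the exo paths are not compared here. The blind forecast that the fluoro member would have the lower barrier does not hold: the barrier in electronic energy above the separated molecules at ωB97M-V/def2-TZVP//B3LYP-D3(BJ)/def2-SVP in the gas phase for the chloro member, 12.5 kcal/mol, is lower than that for the fluoro member, 14.5 kcal/mol. On the size of the gap, the blind forecast of 1.5 kcal/mol for the gap by which the fluoro member would lie below the other, both barriers taken in electronic energy above the separated molecules at ωB97M-V/def2-TZVP//B3LYP-D3(BJ)/def2-SVP in the gas phase, came out 3.5 kcal/mol too large. Passing from the fluoro member to the chloro member in the calculation, the barrier in electronic energy above the separated molecules at ωB97M-V/def2-TZVP//B3LYP-D3(BJ)/def2-SVP in the gas phase of the chloro member lies 2.0 kcal/mol below that of the fluoro member.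

Bond orders are Wiberg bond orders in the IAO basis, at B3LYP-D3(BJ)/def2-SVP. The next bond to ask about is C9-C4, at the changed carbon. C9-C4 stands at 25% of its change in bond order at the transition state of the fluoro member, and C9-C4 stands at 20% of its change in bond order at the transition state of the chloro member. The other forming bond is C5-C2. At the transition state of the fluoro member, C5-C2 is further along than C9-C4, and C5-C2 is further along than C9-C4 at the transition state of the chloro member. The two members are about the same in the mean share of their change in bond order that the two forming bonds have made and the share of its change in bond order that C5-C2 has made, all at the transition state. On how evenly the bonds change, the synchronicity at the transition state of the fluoro member, 0.67, is larger than that at the transition state of the chloro member, 0.56. As for the place of the saddle point on the path, the transition state is early in both members.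

The step ends in `COC(=O)[C@]1(F)C[C@@H]2C=C[C@@]1(Cl)C2` for the fluoro member and in `COC(=O)[C@@]1(Cl)C[C@H]2C=C[C@]1(Cl)C2` for the chloro member. In the calculation, the reaction energy in electronic energy between the separate, relaxed molecules of the two sides at ωB97M-V/def2-TZVP//B3LYP-D3(BJ)/def2-SVP in the gas phase for the fluoro member, -31.6 kcal/mol, is lower than that for the chloro member, -30.5 kcal/mol. The computed energies also give one further comparison: the barrier in electronic energy above the separated molecules at B3LYP-D3(BJ)/def2-SVP in the gas phase for the fluoro member, 7.5 kcal/mol, is higher than that for the chloro member, 5.0 kcal/mol.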